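`C[SiH:3](C)[CH2:9][C:2](c1ccc(Br)cc1)=[O:1]>>C[SiH:3](C)[O:1][C:2](c1ccc(Br)cc1)=[CH2:9]`

`C[SiH:3](C)[CH2:9][C:2](c1ccccc1)=[O:1]>>C[SiH:3](C)[O:1][C:2](c1ccccc1)=[CH2:9]`

Each of the two reactions drawn here, read from left to right, is a 1,3-shift of a silyl group from carbon to oxygen.

The single change between the two structures is on the aryl ring: the bromo member has a bromine atom on the ring carbon para to the carbon bonded to C2, and the hydrogen member has a hydrogen atom at that position. Every other atom is drawn alike in both. Each reactant is an aryl ketone. C2 is the carbonyl carbon, double-bonded to O1 and single-bonded to the ring and to the methylene carbon C9. C9 carries the silicon atom Si3, which also bears two methyl groups and one hydrogen atom. In both members the bond Si3-O1 forms and the bond Si3-C9 breaks. C9-C2 rises to a double bond, and C2-O1 drops to a single bond. The methyl groups and the hydrogen atom on Si3 stay where they are, and C2 stays attached to the ring. The changed group sits on none of the reacting atoms and on no neighbour of one: it stands across the ring from the carbon bonded to C2. Each product is a silyl enol ether, with O1 bridging C2 and Si3 and with C9 as a terminal methylene.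

Every barrier below is computed at B3LYP-D3(BJ)/def2-SVP in the gas phase; each structure is optimised at B3LYP-D3(BJ)/def2-SVP, and the harmonic frequencies are computed on it at the same level; the zero of both barriers is the reactant at its lowest located minimum; no lower barrier is named where the two lie within 1.0 kcal/mol; 298.15 K and 1 atm, ideal gas, are the conditions of the free energies.

In electronic energy the barrier is 33.3 kcal/mol for the bromo member and 31.9 kcal/mol for the hydrogen member; the gap is 1.4 kcal/mol, and the lower barrier is the hydrogen member's.

In free energy the calculation gives 33.4 kcal/mol for the bromo member and 31.7 kcal/mol for the hydrogen member: the hydrogen member has the lower barrier, by 1.7 kcal/mol.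

From electronic energy to free energy the bromo member's barrier moves by +0.1 kcal/mol and the hydrogen member's by -0.2 kcal/mol; taken as the hydrogen member's barrier less the bromo member's, the gap is -1.4 kcal/mol in electronic energy and -1.7 kcal/mol in free energy, a move of 0.3 kcal/mol.

Among 196 counted pairs that 185 reactions of the class form, the sizes of the moves have these medians: 0.4 kcal/mol for a barrier, 0.5 kcal/mol for a gap; for eight of ten gaps the move is 0.9 kcal/mol or less; 127 of the pairs have a gap that is called in electronic energy: in free energy the order is kept in 105 of these, turned round in none and too close to call in 22; the count takes in this pair too.

Where a further pair of the class comes in, carry the gap over from electronic energy to free energy unchanged and allow 0.9 kcal/mol, which covers eight cases of ten; the barriers themselves move no further in this class: 0.4 kcal/mol in the median against 0.5 kcal/mol; these numbers are on the change of the kind of energy alone, not on how true the harmonic treatment is.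

This pair's gap moves by 0.3 kcal/mol, within the allowance of 0.9 kcal/mol; the order of the two holds, with the hydrogen member the lower in electronic energy as in free energy.

How often such an estimate holds was counted on some computed cases of the class; for further cases it may hold less often.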